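`C/[N:6]=[CH:3]/[O:9][CH:7]=O>>C[N:6]([CH:3]=[O:9])[CH:7]=O`

`C/[N:6]=[CH:3]/[O:9][C:7](=O)c1ccncc1>>C[N:6]([CH:3]=[O:9])[C:7](=O)c1ccncc1`

Taken from left to right as drawn, the one reaction is a Mumm rearrangement and so is the other.

Same in the hydrogen member and the 4-pyridyl member: the reacting atoms N6, C3, O9 and C7, and the bond changes among them. The left-hand side of each is one molecule, a chain in which N6 carries a methyl group and is double-bonded to C3, C3 is single-bonded to O9, and O9 is single-bonded to the carbonyl carbon C7. The right-hand side is again one molecule, now with N6 as the branch point: it holds the methyl group, C3 and C7, and O9 is the carbonyl oxygen of C3. New on the right: the N6-C7 bond. Gone from the left: the O9-C7 bond. C3-O9 rises to a double bond, and C3-N6 drops to a single bond. The one thing that differs is the group on C7: a hydrogen atom in the hydrogen member, a pyridine ring joined through the carbon opposite its ring nitrogen in the 4-pyridyl member. That group sits directly on C7, an atom whose bonds change, on both sides. On the left, the neighbour across from it on C7 is O9; on the right, N6.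

Structures are not part of the comparison: reactants and products are those of B3LYP-D3(BJ)/def2-SVP, and so are the harmonic frequencies; what is compared throughout is the reaction energy at B3LYP-D3(BJ)/def2-SVP in the gas phase; lower means further towards the negative; at 1.0 kcal/mol or less apart, two reaction energies are too close to call; a reaction energy is, for both members, the difference between the reactant and the product, each at its lowest located minimum, left-hand side subtracted from right-hand side; in the free energies the temperature is 298.15 K and each molecule is an ideal gas at 1 atm. For the reaction energy in electronic energy the calculation returns -23.0 kcal/mol for the hydrogen member and -19.5 kcal/mol for the 4-pyridyl member; the difference comes to 3.5 kcal/mol, and the lower value belongs to the hydrogen member. In free energy the hydrogen member shows a reaction energy of -22.0 kcal/mol, the 4-pyridyl member one of -18.0 kcal/mol; the two differ by 4.0 kcal/mol, with the hydrogen member the lower. Subtracting the hydrogen member's reaction energy from the 4-pyridyl member's gives the energy of a formal exchange: the 4-pyridyl member's reaction forwards, the hydrogen member's backwards. The shifts from electronic energy to free energy are +1.0 kcal/mol (the hydrogen member) and +1.5 kcal/mol (the 4-pyridyl member); the difference reads +3.5 kcal/mol in electronic energy and +4.0 kcal/mol in free energy and so changes by 0.5 kcal/mol. For this class the count runs over 136 pairs, which draw on 109 reactions: the median shift of a reaction energy is 1.6 kcal/mol in size, the median change of a difference 0.6 kcal/mol; eight in ten differences change by 1.0 kcal/mol or less; for the 96 pairs that can be ranked in electronic energy, the ranking in free energy is the same in 91, reversed in none and too close to call in 5; that count includes this pair. On a further pair from this class, carry the difference in electronic energy over unchanged; eight times out of ten the difference in free energy lies within 1.0 kcal/mol of that; of the 96 ranked pairs the ranking survives in 91; one reaction energy alone shifts by 1.6 kcal/mol in the median, at least double the 0.6 kcal/mol of a difference; what is measured is the change of the kind of energy, not the error of the harmonic treatment. The rule, applied to this pair, misses by 0.5 kcal/mol, within the 1.0 kcal/mol allowed; in electronic energy as in free energy, the lower reaction energy belongs to the hydrogen member.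

How often such an estimate holds was counted on some computed cases of the class; for further cases it may hold less often.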